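`CC(=O)OC[S@@:6]([CH2:3][C:4](C)=[CH2:1])=[N:9]C(C)=O`

How high is the barrier of this step, and how far does the number differ from one level of theory to another?

Let us begin with the drawing. Sulfur S6 carries three groups: a methylene that bears an acetate ester, N9 through a double bond, and the chain that starts at C3. N9 carries an acetyl group. C3 is a methylene joined to C4, C4 bears a methyl group, and C4 is doubly bonded to the terminal methylene C1.

Here is the step as drawn: `CC(=O)OC[S@@:6]([CH2:3][C:4](C)=[CH2:1])=[N:9]C(C)=O>>CC(=O)OC[S:6][N:9](C(C)=O)[CH2:1][C:4](C)=[CH2:3]`. Now trace the atoms across the arrow. C1-N9 forms and C3-S6 breaks. C4-C3 rises to a double bond, and C1-C4 and S6-N9 each drop to a single bond. S6 keeps its ester-bearing methylene, N9 keeps its acetyl group, and S6 and N9 stay bonded to each other. The step drawn here, read from left to right, is a [2,3] rearrangement of an allyl sulfilimine to an N-allyl sulfenamide.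

All of this comes from the drawing. Two questions remain open: how high is the barrier, and what energy separates reactant from product? The saddle point and the minima on both sides were optimised at B3LYP-D3(BJ)/def2-SVP, and every other level here is a single point on those geometries. What follows is electronic energy at B3LYP-D3(BJ)/def2-SVP in the gas phase, with each barrier counted from the reactant at its lowest located minimum, wherever nothing else is named. In the calculation, the step has to cross a 14.7 kcal/mol barrier above the reactant at its lowest located minimum, in electronic energy at B3LYP-D3(BJ)/def2-SVP in the gas phase. Its two ends are separated by a reaction energy that comes to -32.8 kcal/mol between the reactant and the product, each at its lowest located minimum, in electronic energy at B3LYP-D3(BJ)/def2-SVP in the gas phase.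

What do the other levels give? We can take them one functional after another, and one basis set after another.

Begin with PBE0-D3(BJ)/def2-SVP. Its single points give a 17.7 kcal/mol barrier above the reactant at its lowest located minimum, in electronic energy at PBE0-D3(BJ)/def2-SVP//B3LYP-D3(BJ)/def2-SVP in the gas phase. Alongside it stands a reaction energy that comes to -32.5 kcal/mol between the reactant and the product, each at its lowest located minimum, in electronic energy at PBE0-D3(BJ)/def2-SVP//B3LYP-D3(BJ)/def2-SVP in the gas phase. Set against B3LYP-D3(BJ)/def2-SVP, PBE0-D3(BJ)/def2-SVP//B3LYP-D3(BJ)/def2-SVP raises the barrier, counted from the reactant at its lowest located minimum, by 3.0 kcal/mol; both barriers are in electronic energy in the gas phase.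

Keep that functional and turn to PBE0-D3(BJ)/def2-TZVP. Here the step has a 21.1 kcal/mol barrier above the reactant at its lowest located minimum, in electronic energy at PBE0-D3(BJ)/def2-TZVP//B3LYP-D3(BJ)/def2-SVP in the gas phase. The two ends now show a reaction energy that comes to -22.5 kcal/mol between the reactant and the product, each at its lowest located minimum, in electronic energy at PBE0-D3(BJ)/def2-TZVP//B3LYP-D3(BJ)/def2-SVP in the gas phase. Set against B3LYP-D3(BJ)/def2-SVP, PBE0-D3(BJ)/def2-TZVP//B3LYP-D3(BJ)/def2-SVP raises the barrier, counted from the reactant at its lowest located minimum, by 6.4 kcal/mol; both barriers are in electronic energy in the gas phase.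

Next stands M06-2X/def2-TZVP. The single points there yield a 23.2 kcal/mol barrier above the reactant at its lowest located minimum, in electronic energy at M06-2X/def2-TZVP//B3LYP-D3(BJ)/def2-SVP in the gas phase. For the whole step we read a reaction energy that comes to -26.0 kcal/mol between the reactant and the product, each at its lowest located minimum, in electronic energy at M06-2X/def2-TZVP//B3LYP-D3(BJ)/def2-SVP in the gas phase. Set against B3LYP-D3(BJ)/def2-SVP, M06-2X/def2-TZVP//B3LYP-D3(BJ)/def2-SVP raises the barrier, counted from the reactant at its lowest located minimum, by 8.5 kcal/mol; both barriers are in electronic energy in the gas phase.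

Two levels remain, ωB97X-D/def2-TZVP and ωB97M-V/def2-TZVP. Take them in that order. The former assigns the step a 23.6 kcal/mol barrier above the reactant at its lowest located minimum, in electronic energy at ωB97X-D/def2-TZVP//B3LYP-D3(BJ)/def2-SVP in the gas phase. With it comes a reaction energy that comes to -24.5 kcal/mol between the reactant and the product, each at its lowest located minimum, in electronic energy at ωB97X-D/def2-TZVP//B3LYP-D3(BJ)/def2-SVP in the gas phase. Set against B3LYP-D3(BJ)/def2-SVP, ωB97X-D/def2-TZVP//B3LYP-D3(BJ)/def2-SVP raises the barrier, counted from the reactant at its lowest located minimum, by 8.9 kcal/mol; both barriers are in electronic energy in the gas phase. The latter assigns a 24.0 kcal/mol barrier above the reactant at its lowest located minimum, in electronic energy at ωB97M-V/def2-TZVP//B3LYP-D3(BJ)/def2-SVP in the gas phase. Its counterpart for the two ends is a reaction energy that comes to -24.7 kcal/mol between the reactant and the product, each at its lowest located minimum, in electronic energy at ωB97M-V/def2-TZVP//B3LYP-D3(BJ)/def2-SVP in the gas phase. Set against B3LYP-D3(BJ)/def2-SVP, ωB97M-V/def2-TZVP//B3LYP-D3(BJ)/def2-SVP raises the barrier, counted from the reactant at its lowest located minimum, by 9.3 kcal/mol; both barriers are in electronic energy in the gas phase.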